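In `FC(F)(F)[C@:6]([CH:8]=[O:1])([O-:3])[C:7](F)(F)F>>FC(F)(F)[C:6]([C@@H:8]([O-:1])[C:7](F)(F)F)=[O:3]`, C7-C8 has to form and C6-C7 has to break. As drawn, from left to right, this step is an alpha-ketol rearrangement of an alkoxide, a carbon group passing from the carbinol carbon to the carbonyl carbon.

What else changes with them? C7 is the carbon of a trifluoromethyl group, and the other trifluoromethyl group stays on C6. C6 also carries the negatively charged oxygen O3, while C8 carries one hydrogen and the carbonyl oxygen O1. In the product, O3-C6 rises to a double bond and C8-O1 drops to a single bond. The formal negative charge moves from O3 to O1.

How far does C7 stand from its two neighbours during the shift? The reactant has C6-C7 measuring 1.57 Å at the reactant end of the path. The optimised saddle point has a single imaginary frequency of 197i cm-1 and 2.20 Å for C7-C8 and 2.33 Å for C6-C7 at the transition state. The product has C7-C8 measuring 1.55 Å at the product end of the path.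

Does C7 leave C6 before it reaches C8, or do both changes run as one motion? The charges are IAO charges and the bond orders are of Wiberg's kind, in the IAO basis. At the saddle point, C6-C7 stands at 78% of its change in bond order at the transition state, while C7-C8 stands at 31% of its change in bond order. Along the path C6-C7 changes before C7-C8, and along the path the bonds change in one stage.

Where between reactant and product does this structure lie? On average the two forming and breaking bonds stand at 55% of their change in bond order at the transition state, and the saddle point is central.

What happens to the charge on C7 as it travels between C6 and C8? The calculation places a charge of 0.77 e on C7 at the reactant end of the path and a charge of 0.55 e on C7 at the transition state.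

How high is the barrier, and where does the step end? The level here is B3LYP-D3(BJ)/ma-def2-SVP (with p functions on hydrogen) in a conductor-like polarizable continuum model of water and the kind of energy electronic energy, save where another is named; a barrier is measured from the minimum at the reactant end of the path; the geometries were optimised in that medium too. With the saddle point and the minima on both sides kept as optimised at B3LYP-D3(BJ)/ma-def2-SVP (with p functions on hydrogen), the barrier in electronic energy above the minimum at the reactant end of the path in a conductor-like polarizable continuum model of water comes to 24.4 kcal/mol at B3LYP-D3(BJ)/ma-def2-SVP (with p functions on hydrogen), 22.8 kcal/mol at B3LYP-D3(BJ)/def2-TZVP, 29.5 kcal/mol at M06-2X/def2-TZVP and 29.1 kcal/mol at ωB97M-V/def2-TZVP. The step ends with a reaction energy in electronic energy between the minima at the two ends of the path at B3LYP-D3(BJ)/ma-def2-SVP (with p functions on hydrogen) in a conductor-like polarizable continuum model of water that comes to 4.1 kcal/mol.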